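`O=Cc1ccc(-[c:7]2[n:2][s:9][c:5](=O)[o:6]2)o1`

A furan ring bearing a formyl group sits on C7 and a carbonyl oxygen sits on C5 in the reaction as drawn: `O=Cc1ccc(-[c:7]2[n:2][s:9][c:5](=O)[o:6]2)o1>>O=Cc1ccc([C:7]#[N+:2][S-:9])o1.O=[C:5]=[O:6]`. The central ring of the reactant has five members. Going round it, one meets C7, N2, S9, C5 and O6. Two ring bonds break, C7-O6 and S9-C5. The furan and its formyl group stay untouched in `O=Cc1ccc([C:7]#[N+:2][S-:9])o1`, where C7 carries a triple bond to N2, with a formal positive charge on N2 and a formal negative charge on S9. The other fragment, `O=[C:5]=[O:6]`, holds C5 and O6 and the old carbonyl oxygen.

As drawn, from left to right, this step is a loss of carbon dioxide from a 1,3,4-oxathiazol-2-one to a nitrile sulfide.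

The forecaster judged that the furan and its formyl group would have a modest effect on the barrier. The forecaster reasoned that the cost of breaking two ring bonds should dominate the barrier, and that the new bonds would repay part of it. For the energy of the products, the forecaster expected a strong gain from carbon dioxide. It reasoned that the charge-separated nitrile sulfide would cost more than that gain, so the products should lie above the reactant in electronic energy.

One convention comes first: unless something else is named, an energy here is an electronic energy at ωB97M-V/def2-TZVP on geometries from B3LYP-D3(BJ)/def2-SVP in the gas phase, and a barrier is counted from the reactant at its lowest located minimum.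

The calculation finds a 44.8 kcal/mol barrier in electronic energy above the reactant at its lowest located minimum at ωB97M-V/def2-TZVP//B3LYP-D3(BJ)/def2-SVP in the gas phase. The blind forecast of 32.0 kcal/mol for the barrier in electronic energy above the reactant at its lowest located minimum at ωB97M-V/def2-TZVP//B3LYP-D3(BJ)/def2-SVP in the gas phase lies 12.8 kcal/mol under the calculated value.

A chemist planning around this step will want the other kinds of energy as well. Next comes a 42.7 kcal/mol barrier in electronic energy with zero-point energy above the reactant at its lowest located minimum at ωB97M-V/def2-TZVP//B3LYP-D3(BJ)/def2-SVP in the gas phase. For enthalpy the climb is a 43.2 kcal/mol barrier in enthalpy above the reactant at its lowest located minimum at ωB97M-V/def2-TZVP//B3LYP-D3(BJ)/def2-SVP in the gas phase. Free energy then gives a 41.5 kcal/mol barrier in free energy (harmonic, 1 atm) above the reactant at its lowest located minimum at ωB97M-V/def2-TZVP//B3LYP-D3(BJ)/def2-SVP in the gas phase. Moving the standard state gives a 41.5 kcal/mol barrier in free energy (harmonic, 1 M) above the reactant at its lowest located minimum at ωB97M-V/def2-TZVP//B3LYP-D3(BJ)/def2-SVP in the gas phase.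

In the treatment of low modes after Grimme, each vibration's entropy lies between that of a harmonic oscillator and that of a free rotor, with softer vibrations closer to the rotor, while zero-point energy and enthalpy stay harmonic. That treatment gives a 41.8 kcal/mol barrier in free energy (low modes after Grimme, 1 atm) above the reactant at its lowest located minimum at ωB97M-V/def2-TZVP//B3LYP-D3(BJ)/def2-SVP in the gas phase. On the other standard state it gives a 41.8 kcal/mol barrier in free energy (low modes after Grimme, 1 M) above the reactant at its lowest located minimum at ωB97M-V/def2-TZVP//B3LYP-D3(BJ)/def2-SVP in the gas phase.

The path also has its own reactant end, a starting point in its own right. From there the climb is a 44.8 kcal/mol barrier in electronic energy above the minimum at the reactant end of the path at ωB97M-V/def2-TZVP//B3LYP-D3(BJ)/def2-SVP in the gas phase.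

Now for where the step leads. The step ends with a 7.5 kcal/mol reaction energy in electronic energy between the minima at the two ends of the path at B3LYP-D3(BJ)/def2-SVP in the gas phase. The calculation also has an 18.3 kcal/mol reaction energy in electronic energy between the minima at the two ends of the path at ωB97M-V/def2-TZVP//B3LYP-D3(BJ)/def2-SVP in the gas phase. It further gives a 22.4 kcal/mol reaction energy in electronic energy between the separate, relaxed molecules of the two sides at ωB97M-V/def2-TZVP//B3LYP-D3(BJ)/def2-SVP in the gas phase. Concerning the energy of the products, the blind forecast of 12.0 kcal/mol for the reaction energy in electronic energy between the separate, relaxed molecules of the two sides at ωB97M-V/def2-TZVP//B3LYP-D3(BJ)/def2-SVP in the gas phase lies 10.4 kcal/mol under the calculated value.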